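In the reaction `C[CH:4]=[N+:2]=[N-:7].COC(OC)[C:8](C)=[CH2:1]>>COC(OC)[C@:8]1(C)[N:7]=[N:2][C@H:4](C)[CH2:1]1`, C4 of the diazo compound carries a methyl group and one hydrogen, and it is joined through N2 to the terminal N7. On the alkene, C1 is a bare methylene end, while C8 bears a methyl group and a dimethoxymethyl group. Two bonds form, C4-C1 and N7-C8, while C4-N2 drops to a single bond and C1-C8 drops to a single bond. The product holds a five-membered ring with a nitrogen-nitrogen double bond.

As drawn, from left to right, this step is a 1,3-dipolar cycloaddition of a diazo compound to an alkene.

From the structures the forecaster reasoned that the alkene lacked real electronic activation. It reasoned that the acetal group would withdraw electrons only mildly. The forecaster expected the methyl group on C4 and the substituents at C8 to push the barrier above that of the unsubstituted parent. The forecaster reasoned that turning two pi bonds into two sigma bonds and closing a five-membered ring would be strongly exothermic. It expected the new quaternary carbon and the lost delocalization of the dipole to temper that gain.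

The first question is how high the climb lies, and answering it needs a convention. Here, energies are given in electronic energy at ωB97M-V/def2-TZVP//B3LYP-D3(BJ)/def2-SVP in the gas phase and a barrier is counted from the separated molecules, unless something else is named. The calculation places the saddle point at a barrier of 11.5 kcal/mol at ωB97M-V/def2-TZVP//B3LYP-D3(BJ)/def2-SVP in the gas phase, in electronic energy, above the separated molecules. The blind forecast of 21.0 kcal/mol for the barrier in electronic energy above the separated molecules at ωB97M-V/def2-TZVP//B3LYP-D3(BJ)/def2-SVP in the gas phase was 9.5 kcal/mol too high.

The same saddle point can be quoted in other kinds of energy. Next comes a barrier of 13.1 kcal/mol at ωB97M-V/def2-TZVP//B3LYP-D3(BJ)/def2-SVP in the gas phase, in electronic energy with zero-point energy, above the separated molecules. After that stands a barrier of 12.3 kcal/mol at ωB97M-V/def2-TZVP//B3LYP-D3(BJ)/def2-SVP in the gas phase, in enthalpy, above the separated molecules. The step to free energy brings a barrier of 26.4 kcal/mol at ωB97M-V/def2-TZVP//B3LYP-D3(BJ)/def2-SVP in the gas phase, in free energy (harmonic, 1 atm), above the separated molecules. The treatment of low modes after Grimme gives each vibration an entropy between that of a harmonic oscillator and that of a free rotor, the softer the vibration the closer to the rotor, while zero-point energy and enthalpy stay harmonic. That treatment yields a barrier of 26.6 kcal/mol at ωB97M-V/def2-TZVP//B3LYP-D3(BJ)/def2-SVP in the gas phase, in free energy (low modes after Grimme, 1 atm), above the separated molecules. A change of standard state leads to a barrier of 24.5 kcal/mol at ωB97M-V/def2-TZVP//B3LYP-D3(BJ)/def2-SVP in the gas phase, in free energy (harmonic, 1 M), above the separated molecules. With the low modes treated after Grimme, the same standard state gives a barrier of 24.7 kcal/mol at ωB97M-V/def2-TZVP//B3LYP-D3(BJ)/def2-SVP in the gas phase, in free energy (low modes after Grimme, 1 M), above the separated molecules.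

The count can also start elsewhere, at the complex of the two partners. From there the saddle point stands at a barrier of 16.4 kcal/mol at ωB97M-V/def2-TZVP//B3LYP-D3(BJ)/def2-SVP in the gas phase, in electronic energy, above the complex of the two partners. The same complex as starting point gives a barrier of 20.8 kcal/mol at ωB97M-V/def2-TZVP//B3LYP-D3(BJ)/def2-SVP in the gas phase, in free energy (harmonic, 1 M), above the complex of the two partners.

What remains is where the step leads. The step has a reaction energy of -44.1 kcal/mol at ωB97M-V/def2-TZVP//B3LYP-D3(BJ)/def2-SVP in the gas phase, in electronic energy, between the separate, relaxed molecules of the two sides. The blind forecast of -38.0 kcal/mol for the reaction energy in electronic energy between the separate, relaxed molecules of the two sides at ωB97M-V/def2-TZVP//B3LYP-D3(BJ)/def2-SVP in the gas phase was 6.1 kcal/mol too high. The path has a reaction energy of -30.6 kcal/mol at B3LYP-D3(BJ)/def2-SVP in the gas phase, in electronic energy, between the minima at the two ends of the path. The same path has a reaction energy of -38.3 kcal/mol at ωB97M-V/def2-TZVP//B3LYP-D3(BJ)/def2-SVP in the gas phase, in electronic energy, between the minima at the two ends of the path.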